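Which bonds have to be made and broken in `C[C:1](C)([CH2:4][CH:2]=[CH2:5])[CH:9]=[CH2:8]>>C[C:1](C)=[CH:9][CH2:8][CH2:5][CH:2]=[CH2:4]`? C5-C8 forms, joining the two terminal methylene carbons of the reactant, and C4-C1 breaks, parting the methylene carbon C4 from the quaternary carbon C1. Those two are the only bonds that appear or vanish.

What happens along the chain between them? Read from one end, the reactant runs C5, C2, C4, C1, C9, C8, with a double bond at each end and three single bonds between them. C5-C2 drops to a single bond and C9-C8 drops to a single bond. C2-C4 rises to a double bond and C1-C9 rises to a double bond. Each side of the arrow therefore holds two carbon-carbon double bonds, and no hydrogen changes its carbon.

What does the product look like? The two methyl groups stay on C1, which now carries a double bond to C9. At the other end of the chain, C4 has become the terminal methylene carbon of a double bond to C2. C8 and C5, the two ends of the reactant chain, are now the two linked methylene carbons in the middle of the product chain.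

What shape do the reacting atoms take between these two open chains? At the transition state they form a ring of six atoms, C5, C2, C4, C1, C9 and C8 in that order around it, and the ring is a chair.

What does it cost to reach this saddle point? Each number in a solvent rests on single points at the gas-phase geometries, in electronic energy at B3LYP-D3(BJ)/def2-SVP, and is set against the gas phase; the barrier is counted from the minimum at the reactant end of the path; up to 0.5 kcal/mol counts as about the same. The calculation finds a barrier of 30.3 kcal/mol in the gas phase for this exchange of bonds. With the conductor-like model, acetonitrile raises the barrier by 0.5 kcal/mol; toluene raises it by 0.3 kcal/mol: both count as about the same as in the gas phase. With SMD, acetonitrile leaves the barrier unchanged to the tenth of a kcal/mol; toluene lowers it by 0.3 kcal/mol: both count as about the same as in the gas phase. Between the conductor-like model and SMD the barrier differs most for toluene: by 0.6 kcal/mol, SMD's being the lower.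

Where in the structure do the changes sit? Charges are IAO charges. The labelled atoms are the six chain carbons as drawn, namely quaternary C1, methylene C4, the two methine carbons C2 and C9, and the terminal carbons C5 and C8; at them C5-C8 forms, C4-C1 breaks, C5-C2 and C9-C8 drop to single bonds, and C2-C4 and C1-C9 rise to double bonds. The labelled atoms bear about as much charge, whatever its sign, at the transition state as at the reactant end of the path. In every 100 steps computed alike whose labelled atoms bear about as much charge, signs aside, at the transition state, acetonitrile in the conductor-like model lowers the barrier in 51, raises it in 16 and leaves it about the same in 33: this step belongs to the 33 with about the same barrier; in SMD acetonitrile leaves this step's barrier about the same. With the geometries unchanged, a better level, ωB97M-V/def2-TZVP, gives this step a gas-phase barrier of 37.3 kcal/mol.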